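What can be read off the drawing, before any number is asked for? The reaction is `COC(=O)[C:8](C)=[N+:1]=[N-:6].c1coc(C[C:5]#[CH:3])n1>>COC(=O)[C@:8]1(C)[N:1]=[N:6][CH:3]=[C:5]1Cc1ncco1`. C8 bears a methyl group and a methyl ester group, and it is bonded to N1, which is bonded to the terminal nitrogen N6. On the other partner, C3 is the alkyne end that carries hydrogen, and C5 bears a methylene group that links it to a five-membered ring with one oxygen and one nitrogen. The step drawn here, read from left to right, is a 1,3-dipolar cycloaddition of a diazo compound to an alkyne. The new bonds are C8-C5 and N6-C3, C8-N1 drops to a single bond, and C3-C5 drops from a triple to a double bond. C8, N1, N6, C3 and C5 make up a ring of five atoms in the product.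

What has to be known now? How high is the barrier, and what does that phrase name: which kind of energy, counted from which point? The convention has to be fixed before any answer. Unless something else is named, an energy here is an electronic energy at ωB97M-V/def2-TZVP on geometries from B3LYP-D3(BJ)/def2-SVP in the gas phase and a barrier is counted from the separated molecules. On those terms, the calculation finds a barrier of 17.0 kcal/mol in electronic energy above the separated molecules at ωB97M-V/def2-TZVP//B3LYP-D3(BJ)/def2-SVP in the gas phase.

Is the bare electronic energy enough? Zero-point energy is the energy of vibration that a molecule keeps even at its lowest level. Once that term is counted, the saddle point carries a barrier of 18.1 kcal/mol in electronic energy with zero-point energy above the separated molecules at ωB97M-V/def2-TZVP//B3LYP-D3(BJ)/def2-SVP in the gas phase. And enthalpy? Here the step has a barrier of 17.5 kcal/mol in enthalpy above the separated molecules at ωB97M-V/def2-TZVP//B3LYP-D3(BJ)/def2-SVP in the gas phase. What of free energy? The computed value is a barrier of 31.3 kcal/mol in free energy (harmonic, 1 atm) above the separated molecules at ωB97M-V/def2-TZVP//B3LYP-D3(BJ)/def2-SVP in the gas phase. Does the treatment of the low modes count for anything? Taken up in the calculation, it yields a barrier of 32.3 kcal/mol in free energy (low modes after Grimme, 1 atm) above the separated molecules at ωB97M-V/def2-TZVP//B3LYP-D3(BJ)/def2-SVP in the gas phase. The standard state still has to be checked. With the harmonic treatment, that check brings a barrier of 29.4 kcal/mol in free energy (harmonic, 1 M) above the separated molecules at ωB97M-V/def2-TZVP//B3LYP-D3(BJ)/def2-SVP in the gas phase. With the low modes treated as well, the step shows a barrier of 30.4 kcal/mol in free energy (low modes after Grimme, 1 M) above the separated molecules at ωB97M-V/def2-TZVP//B3LYP-D3(BJ)/def2-SVP in the gas phase.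

From where should the count start? Another starting point gives the step a barrier of 23.6 kcal/mol in electronic energy above the complex of the two partners at ωB97M-V/def2-TZVP//B3LYP-D3(BJ)/def2-SVP in the gas phase. From that same starting point, the calculation places a barrier of 25.5 kcal/mol in free energy (low modes after Grimme, 1 M) above the complex of the two partners at ωB97M-V/def2-TZVP//B3LYP-D3(BJ)/def2-SVP in the gas phase. How far apart do the two zeros lie? Counted from the complex of the two partners the barrier in electronic energy at B3LYP-D3(BJ)/def2-SVP in the gas phase is 10.6 kcal/mol higher than counted from the separated molecules. The depth of the complex is no sharp number here: in a double-zeta basis close partners borrow each other's basis functions, and that lowers both the complex and the transition state by a few kcal/mol against the separated molecules.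

Where does the step lead? The step has a reaction energy that comes to -37.9 kcal/mol in electronic energy between the minima at the two ends of the path at B3LYP-D3(BJ)/def2-SVP in the gas phase. The path shows a reaction energy that comes to -43.9 kcal/mol in electronic energy between the minima at the two ends of the path at ωB97M-V/def2-TZVP//B3LYP-D3(BJ)/def2-SVP in the gas phase.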